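`F[C:6][F:3].COC(=O)OC(C)(C)[C:7]#[CH:9]`

Question: which bonds have to be made and broken at C6, C7 and C9 in the step `F[C:6][F:3].COC(=O)OC(C)(C)[C:7]#[CH:9]>>COC(=O)OC(C)(C)[C:7]1=[CH:9][C@@:6]1(F)[F:3]`?

The step drawn here, read from left to right, is an addition of a singlet carbene to an alkyne (a cyclopropene forms).

C6-C9 and C6-C7 are the two bonds to be made, and both are new on the product side. The drawing shows no pair of atoms coming apart; what is lost lies between C7 and C9, joined by a triple bond on the left and by a double bond on the right. The left side holds two molecules. The carbene is difluorocarbene, in which C6 is bonded to F3 and to a second fluorine and to nothing else. The alkyne is terminal, with a hydrogen on C9. C7 is bonded to a carbon that bears two methyl groups and an oxygen of a methyl carbonate group. The right side holds one molecule, a cyclopropene with a ring of three carbon atoms. C6 is its saturated ring atom, with four bonds: to C7, to C9, to F3 and to the second fluorine. C7 and C9 are its two alkene carbons, each with three neighbours: C9 has the hydrogen, and C7 has the carbon with the methyl groups and the carbonate.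

Both levels are run on one set of geometries, from B3LYP-D3(BJ)/def2-SVP; the comparison is of electronic energies in the gas phase; by reaction energy is meant the difference between the separate, relaxed molecules of the two sides. This step's reaction energy is -55.4 kcal/mol at M06-2X/def2-TZVP and -52.0 kcal/mol at ωB97M-V/def2-TZVP, a shift of +3.4 kcal/mol. Within the class, over 239 counted steps, the same change of level shifts the reaction energy by +2.7 kcal/mol in the median, by +1.9 kcal/mol to +3.4 kcal/mol in eight of ten; this step is among those counted and lies at the upper end of that span. On a further step of the class, add 2.7 kcal/mol to the value at M06-2X/def2-TZVP, and the result estimates that step's reaction energy at ωB97M-V/def2-TZVP, give or take 0.8 kcal/mol, that span's farthest reach from its median; such a margin covers the move from one level to the other and says nothing of the error left at the second. Worked on this step, -55.4 kcal/mol plus 2.7 kcal/mol makes -52.7 kcal/mol; the value computed at ωB97M-V/def2-TZVP is -52.0 kcal/mol, a gap of 0.7 kcal/mol, inside the margin.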